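Carbon monoxide extrusion, ethyl against difluoromethyl. Read the drawings first. `CC[C:8]1=[CH:2][C:6](=[O:9])[C:7](=[O:5])[O:3]1` and `[O:9]=[C:6]1[CH:2]=[C:8](C(F)F)[O:3][C:7]1=[O:5]` share one five-membered ring. O3 joins C7 and C8. C7 and C6 each carry a carbonyl oxygen, O5 and O9, and C2 stands between C6 and C8. The one change is the group on C8: ethyl in one member, difluoromethyl in the other. Both O3-C7 and C7-C6 break, C7 departs with O5 as carbon monoxide, and the rest opens to a chain. In that chain O3-C8 rises to a double bond, C2-C8 drops to a single bond and C6-C2 rises to a double bond, while in the carbon monoxide C7-O5 rises to a triple bond. So the varied group stands on an atom whose bonds change, right next to O3, and C8 is an end of neither breaking bond.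

The forecaster reasoned that an ethyl group on C8 would support the developing double bond between C8 and O3. It reasoned that a difluoromethyl group would pull electron density from C8 and disfavour carbonyl character there. The forecaster expected the difluoromethyl ring to start somewhat more stabilised relative to the open product. From both effects the forecaster concluded that the ethyl member would reach its transition state more easily. The forecaster reasoned that a group off the breaking bonds should leave the gap between the barriers small.

Unless something else is named, an energy here is an electronic energy at ωB97M-V/def2-TZVP on geometries from B3LYP-D3(BJ)/def2-SVP in the gas phase, and a barrier is counted from the reactant at its lowest located minimum. The blind forecast that the ethyl member would have the lower barrier does not hold: the barrier in electronic energy above the reactant at its lowest located minimum at ωB97M-V/def2-TZVP//B3LYP-D3(BJ)/def2-SVP in the gas phase for the ethyl member, 27.5 kcal/mol, is higher than that for the difluoromethyl member, 24.6 kcal/mol. On the size of the gap, the blind forecast of 2.0 kcal/mol for the gap by which the ethyl member would lie below the other, both barriers taken in electronic energy above the reactant at its lowest located minimum at ωB97M-V/def2-TZVP//B3LYP-D3(BJ)/def2-SVP in the gas phase, came out 4.9 kcal/mol too large. In the calculation, the barrier in electronic energy above the reactant at its lowest located minimum at ωB97M-V/def2-TZVP//B3LYP-D3(BJ)/def2-SVP in the gas phase of the ethyl member lies 2.9 kcal/mol above that of the difluoromethyl member.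

Now the transition states, taken bond by bond. Bond orders are Wiberg bond orders in the IAO basis and charges are IAO charges, at B3LYP-D3(BJ)/def2-SVP. How far has each breaking bond come in each member? In the ethyl case, O3-C7 is further along than C7-C6 at the transition state of the ethyl member. Then the difluoromethyl case: O3-C7 is further along than C7-C6 at the transition state of the difluoromethyl member. The transition state is late in both members. Across the pair, the two members are about the same in the mean share of their change in bond order that the two breaking bonds have made, the charge on O3, the charge on C7, the charge on C6 and the synchronicity, all at the transition state.

At the end of the step, the reaction energy in electronic energy between the separate, relaxed molecules of the two sides at ωB97M-V/def2-TZVP//B3LYP-D3(BJ)/def2-SVP in the gas phase for the difluoromethyl member, 9.9 kcal/mol, is lower than that for the ethyl member, 13.5 kcal/mol. At this level, the forecast that the difluoromethyl ring would start more stabilised relative to the open product does not hold. For the barriers once again, the barrier in electronic energy above the reactant at its lowest located minimum at B3LYP-D3(BJ)/def2-SVP in the gas phase for the ethyl member, 27.0 kcal/mol, is higher than that for the difluoromethyl member, 23.9 kcal/mol.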